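`CO[c:9]1o[cH:2][cH:1][cH:7]1.c1csc([CH:5]=[O:4])c1>>CO[C@@:9]12O[C@@H:2]([CH:1]=[CH:7]1)[C@@H:5](c1cccs1)[O:4]2`

`CS[c:9]1o[cH:2][cH:1][cH:7]1.c1csc([CH:5]=[O:4])c1>>CS[C@:9]12O[C@H:2]([CH:1]=[CH:7]1)[C@H:5](c1cccs1)[O:4]2`

As drawn, from left to right, either reaction is a hetero-Diels-Alder reaction of a diene with a heterodienophile.

The aldehyde is the same in both reactions: a thiophene ring carrying a formyl group on a carbon next to sulfur, with C5 as the carbonyl carbon and O4 as the carbonyl oxygen. The other partner is in both cases a furan, whose ring runs from C9 through the ring oxygen to C2, on to C1 and C7, and back to C9. Its drawn double bonds are C7-C9 and C2-C1. Two bonds form, C2-C5 and C9-O4, and none breaks. C7-C9, C2-C1 and C5-O4 each drop to a single bond, and C1-C7 rises to a double bond. The one group that differs stands on C9: the methoxy member carries a methoxy group there, bound through oxygen, and the methylthio member a methylthio group, bound through sulfur. C9 gains the bond to O4, so the changed group sits directly on a reacting atom. Each product is bicyclic, with C9 and C2 as bridgeheads joined by three bridges: the furan oxygen, C7 and C1, and O4 and C5. The thiophene ring stands on C5.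

For either member a barrier is the height above the separated molecules; a gap is called only where it is larger than 1.0 kcal/mol; both kinds of energy rest on the geometries computed at B3LYP-D3(BJ)/def2-SVP, and the harmonic frequencies are computed there too; the level and the medium stay the same throughout: B3LYP-D3(BJ)/def2-SVP, in the gas phase; the zero-point-corrected energy is the electronic energy plus the zero-point energy of the harmonic vibrations. In electronic energy the barrier is 15.8 kcal/mol for the methoxy member and 21.6 kcal/mol for the methylthio member; the methoxy member's is the lower by 5.8 kcal/mol. The methoxy member's barrier stands at 17.0 kcal/mol and the methylthio member's at 22.9 kcal/mol in the zero-point-corrected energy; between the two lies a gap of 5.9 kcal/mol, the methoxy member being the lower. From electronic energy to the zero-point-corrected energy the methoxy member's barrier moves by +1.2 kcal/mol and the methylthio member's by +1.3 kcal/mol; taken as the methylthio member's barrier less the methoxy member's, the gap is +5.8 kcal/mol in electronic energy and +5.9 kcal/mol in the zero-point-corrected energy, a move of 0.1 kcal/mol. Across 509 counted pairs of 516 reactions in this class, a gap moves by 0.2 kcal/mol in the median where a barrier moves by 2.1 kcal/mol (sizes alone), and by 0.4 kcal/mol or less in eight pairs of ten; of the 357 pairs whose gap is called in electronic energy, the order in the zero-point-corrected energy is the same in 344, the reverse in none and too close to call in 13; this pair is among those counted. When a further pair of the class is taken up, what the gap is in electronic energy serves as the estimate in the zero-point-corrected energy, and eight of ten stay within 0.4 kcal/mol of that; the barriers themselves move at least twice as far: 2.1 kcal/mol in the median against 0.2 kcal/mol; these numbers leave aside how near the harmonic treatment comes to the truth. The gap of this pair moves by 0.1 kcal/mol, which lies within the 0.4 kcal/mol that covers eight cases of ten; the pair's order holds: the methoxy member has the lower barrier in electronic energy and in the zero-point-corrected energy.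

How often such an estimate holds was counted on some computed cases of the class; for further cases it may hold less often.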